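The step is drawn as `OC[C:4](/[CH:2]=[CH:8]/CCCC[CH:7]=[CH2:5])=[CH2:3]>>OC[C:4]1=[CH:2][C@@H:8]2CCCC[C@H:7]2[CH2:5][CH2:3]1`. On the left, C4 carries a hydroxymethyl group and is joined by a double bond to C3, a methylene end. A single bond links C4 to C2, and C2 is doubly bonded to C8. From C8 a chain of four methylene groups runs to C7, and C7 is doubly bonded to C5, a second methylene end. The hydroxymethyl group therefore sits next to C3, one of the reacting atoms, while C8 and C7 carry the two ends of the chain. C3 and C8 close the run of four carbons C3, C4, C2 and C8, and C5 and C7 are the two carbons of the other double bond.

The step drawn here, read from left to right, is an intramolecular Diels-Alder reaction.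

Two bonds form, C8-C7 and C3-C5. C2-C4 rises to a double bond. C8-C2 drops to a single bond, C4-C3 drops to a single bond and C7-C5 drops to a single bond. The drawn product has two six-membered rings, and these meet at C8-C7. On the right, C4 still bears the hydroxymethyl group.

Energies and bond orders need a common footing. Here, unless something else is named, barriers are counted from the minimum at the reactant end of the path and given in electronic energy, in the gas phase, at B3LYP-D3(BJ)/def2-SVP. Likewise, the bond orders are of Wiberg's kind, in the IAO basis and the charges are IAO charges.

Now follow the path from the reactant end. Where on the stretch does the transition state lie? The transition state comes at 47% of the stretch of the path in which the bonds change.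

How far have the two new bonds come at that saddle point? Early or late is judged here by the bond orders: on average the two forming bonds have come 35% of their way at the transition state (early under 40%, late over 60%), which makes it early; the place on the way, in per cent of the stretch, is a second measure. In the calculation, along the path the bonds change in one stage.

What do the pairs C8-C7 and C3-C5 measure there? 47% of the way along the stretch of the path in which the bonds change, the electronic energy at B3LYP-D3(BJ)/def2-SVP in the gas phase lies 18.9 kcal/mol above the minimum at the reactant end of the path; C8-C7 measures 2.32 Å (bond order 0.31), C3-C5 measures 2.20 Å (0.39). The shape at this point is trans: at C8-C7, the two atoms on these carbons that lie in neither ring stand on opposite sides of that bond.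

How high is the barrier? The calculation gives a barrier that comes to 18.9 kcal/mol above the minimum at the reactant end of the path, in electronic energy at B3LYP-D3(BJ)/def2-SVP in the gas phase. Beside it stands a barrier that comes to 25.2 kcal/mol above the minimum at the reactant end of the path, in electronic energy at ωB97M-V/def2-TZVP//B3LYP-D3(BJ)/def2-SVP in the gas phase.

How do C8-C7 and C3-C5 stand further along the stretch? 98% of the way along the stretch of the path in which the bonds change, the electronic energy at B3LYP-D3(BJ)/def2-SVP in the gas phase lies 21.5 kcal/mol below the minimum at the reactant end of the path; C8-C7 measures 1.77 Å (bond order 0.90), C3-C5 measures 1.62 Å (0.97).

The path goes on beyond the point at 98% of that stretch: the energy there is still 15.6 kcal/mol above the minimum at the product end of the path. The computed step has a -37.1 kcal/mol reaction energy between the minima at the two ends of the path, in electronic energy at B3LYP-D3(BJ)/def2-SVP in the gas phase.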